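Notes for later, one step, two partners.

Start with what sits where. In `C/[CH:1]=[C:6](/C)N` a double bond joins C1 and C6. C1 carries a methyl group and a hydrogen, and C6 carries a methyl group and an amino group. In `C[C:4](=O)[NH2:8]` the carbon C4 carries a methyl group and the carbonyl oxygen, and its third neighbour is the nitrogen N8 of the amide group. The step as drawn: `C/[CH:1]=[C:6](/C)N.C[C:4](=O)[NH2:8]>>C[C:4](=O)[C:6](C)(N)[CH:1](C)[NH2:8]`.

Reading across the arrow: C4-C6 forms, N8-C1 forms, C4-N8 breaks, and C6-C1 drops to a single bond. C4 keeps its methyl group and its oxygen, and C6 keeps its methyl group and its amino group. So N8 has moved from C4 to C1, and C4 has landed on C6. The reacting atoms C4, C6, C1 and N8 make a ring of four atoms at the transition state.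

Now what one would expect from these structures alone, going by a forecast made blind. The forecaster reasoned that the amino group on C6 would push electron density onto C1 and leave C6 with positive character. It argued that both new bonds would then form against the natural polarity, with the electrophilic C4 going to C6 and the lone-pair nitrogen going to the electron-rich C1. The forecaster thought the amide carbon-nitrogen bond would be costly to break, given the delocalization of the nitrogen lone pair into the carbonyl group. It assumed that the ketone formed would recover none of that stabilization. Overlap in a cyclic array of four centres should also be poor. The forecaster concluded that each of these points would push the barrier up.

On the sequence, the forecaster expected C4-C6 to change before N8-C1, with C4 as the best electrophile present and N8 still largely attached to C4. It pictured a transition state like a tetrahedral intermediate at C4, from which the nitrogen would then swing over to C1. The path would therefore run in two recognizable stages under a single transition state. That transition state should be central, with the forecaster placing it roughly midway between complex and product.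

Now the calculation, and first the conventions for everything below. Barriers are counted from the complex of the two partners; unless something else is named they are given in electronic energy, in the gas phase, at B3LYP-D3(BJ)/def2-SVP. Bond orders are Wiberg bond orders in the IAO basis and charges are IAO charges.

The atoms to watch are C4, C6, N8 and C1, and three distances among them tell the story. Where do they stand near the reactant side of the stretch? At 1% of the stretch of the path in which the bonds change the electronic energy at B3LYP-D3(BJ)/def2-SVP in the gas phase is 30.8 kcal/mol above the complex of the two partners, with C4-C6 at 2.53 Å (bond order 0.03), N8-C1 at 2.51 Å (0.01), C4-N8 at 1.41 Å (1.09).

Where does the top of the climb lie? The transition state comes at 39% of the stretch of the path in which the bonds change. The calculation finds a barrier in electronic energy above the complex of the two partners at B3LYP-D3(BJ)/def2-SVP in the gas phase that comes to 63.8 kcal/mol, and beside it stands a barrier in electronic energy above the complex of the two partners at ωB97M-V/def2-TZVP//B3LYP-D3(BJ)/def2-SVP in the gas phase that comes to 64.7 kcal/mol. For the barrier height, the blind forecast of 48.0 kcal/mol for the barrier in electronic energy above the complex of the two partners at B3LYP-D3(BJ)/def2-SVP in the gas phase came out 15.8 kcal/mol too low. The blind forecast that the transition state would be central holds: judged by how far the bond changes have come, the transition state is central.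

Do the bonds change together or one after the other? Along the path C4-C6 changes before C4-N8. Marking each bond's midpoint: C4-C6 is half changed at 39% of the stretch of the path in which the bonds change, N8-C1 is half changed at 43% of that stretch, and C4-N8 is half changed at 62% of that stretch. As for the two new bonds, the blind forecast that C4-C6 would change before N8-C1 along the path stays open: the calculation does not settle it. The forecast that the path would run in two stages does not hold: along the path the bonds change in one stage.

What do the same three bonds look like past the saddle point? At 74% of the stretch of the path in which the bonds change the electronic energy at B3LYP-D3(BJ)/def2-SVP in the gas phase is 31.6 kcal/mol above the complex of the two partners, with C4-C6 at 1.62 Å (bond order 0.85), N8-C1 at 1.50 Å (0.95), C4-N8 at 1.79 Å (0.46). At 74% of that stretch the path is not yet at its end: the energy there lies 25.2 kcal/mol above the minimum at the product end of the path. The step comes with a reaction energy of 6.4 kcal/mol in electronic energy between the minima at the two ends of the path at B3LYP-D3(BJ)/def2-SVP in the gas phase.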